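Take `C[N@+:3](c1ccc(C#N)cc1)([CH2:8][C:2]#[CH:6])[O-:4]>>C[N:3](c1ccc(C#N)cc1)[O:4][CH:6]=[C:2]=[CH2:8]`: you have to make C6-O4 and break C8-N3. As drawn, from left to right, this step is a [2,3] shift of propargylamine N-oxides to O-allenyl hydroxylamines. What are you looking at on the left? It is an N-oxide whose nitrogen, N3, carries a formal positive charge and four different groups: O4 with its formal negative charge, a methyl group, a phenyl ring with a cyano group para to N3, and a propargyl chain. Follow that chain from N3 and you reach the methylene carbon C8, which is joined to C2, and C2 is triply bonded to C6, the terminal alkyne carbon with its one hydrogen. And on the right? There O4 links N3 to C6, and C6, C2 and C8 make up an allene with C8 as its terminal methylene carbon. What happens to the carbon chain between those two drawings? C6-C2 drops from a triple to a double bond, and C2-C8 rises to a double bond. What of the formal charges on the right? N3 and O4 are both drawn neutral. Every structure stays as optimised in the gas phase; a solvent model changes the energy alone; barriers are told in electronic energy, at B3LYP-D3(BJ)/def2-SVP; every barrier is taken from the reactant at its lowest located minimum. This step has a barrier of 13.5 kcal/mol in a conductor-like polarizable continuum model of acetonitrile and one of 12.9 kcal/mol in the SMD (solvation model based on density) continuum model of acetonitrile, a shift of -0.6 kcal/mol with the change of model. Looking at all 36 counted steps of this class, eight of ten shifts lie from -1.7 kcal/mol to -0.8 kcal/mol, around a median of -1.1 kcal/mol; this step, itself counted, lies above that span. As for a further step of this class, its barrier in the conductor-like model of acetonitrile less 1.1 kcal/mol stands for the one in the SMD model of acetonitrile, the margin being 0.6 kcal/mol, the farthest that the span runs from its median; the margin is on the shift alone, not on how true either model is; more than half of the median shift is margin here (0.6 kcal/mol of 1.1 kcal/mol): the direction carries to a further step, the size much less so. Worked through for this step, 13.5 kcal/mol less 1.1 kcal/mol equals 12.4 kcal/mol; the barrier computed in the SMD model of acetonitrile is 12.9 kcal/mol; the gap, 0.5 kcal/mol, lies inside the margin; the barrier in the conductor-like model of acetonitrile, left as it is, lies 0.6 kcal/mol from the value computed in the SMD model of acetonitrile; the margin goes by the span's longer side, so a step past the end that lies nearer the median may still be inside it. On the same geometries the more reliable ωB97M-V/def2-TZVP puts this step's gas-phase barrier 9.7 kcal/mol higher than B3LYP-D3(BJ)/def2-SVP does.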